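Question: how far along its path does the saddle point of this step lie, how does that position go with the reaction energy, and does this step stand with the others of its class?

The answer starts at the reacting atoms of `C[C@@H:8]1[O:7][CH:6]=[C:2]1[N+](=O)[O-]>>C/[CH:8]=[C:2](\[N+](=O)[O-])[CH:6]=[O:7]`. C2 bears the nitro group, drawn with a positive nitrogen and a negative oxygen, and it carries no hydrogen. C8, a ring neighbour of C2, bears a methyl group and one hydrogen, and it is a stereocentre as drawn. C6, the other ring neighbour of C2, bears one hydrogen and no other substituent. O7 bears no substituent and stands between C6 and C8. The nitro group thus sits directly on one end of the drawn carbon-carbon double bond, and C6 is the other end of that bond. The methyl group sits next to C2, on the carbon that is bonded to O7.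

The reactant, `C[C@@H:8]1[O:7][CH:6]=[C:2]1[N+](=O)[O-]`, has a ring of four atoms: C2, C6, O7 and C8. The product, `C/C=C(/C=O)[N+](=O)[O-]`, is an open chain with no ring.

As drawn, from left to right, this step is a four-electron ring opening of a 2H-oxete.

The account of the step can be read from the two drawings. One bond breaks, O7-C8, and that break opens the ring. No atoms become bonded that were not bonded in the reactant, and no hydrogen moves from one atom to another. Three further bonds change their order. O7-C6 rises to a double bond, which makes C6 and O7 the aldehyde group of the product. C2-C8 rises to a double bond, and this double bond carries the methyl group at C8 and the nitro group at C2. C6-C2 drops to a single bond, and it links the aldehyde group to C2. The reactant has one double bond among the reacting atoms, and the product has two, joined through C6-C2. C8 has lost its stereocentre and now stands in a double bond of drawn geometry. The nitro group stays on C2 throughout, and the methyl group stays on C8.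

How far a bond has come means the share that it has made of its change in Wiberg bond order between the path's two ends; energies are electronic, at B3LYP-D3(BJ)/def2-SVP, in the gas phase, counted from the minimum at the reactant end of the path. This step's barrier is 19.0 kcal/mol and its reaction energy -24.8 kcal/mol. The saddle point in numbers: O7-C8 2.02 Å (bond order 0.48). There the breaking bond has come 49% of its way; in its class, 209 steps computed alike, the median is 48% and eight of ten lie between 45% and 57%: this step lies inside that span. These steps split at their median reaction energy, -27.6 kcal/mol: the more downhill half has its saddle points at a median of 48%, the other half at 50%: 2 points apart, the more downhill half the less far along, but step by step the tie is weak (a correlation of +0.23 between reaction energy and progress; under +0.50): in this class the two halves do not part clearly; this step is of the less downhill half. Three classes, computed alike and ordered by their median reaction energies, each with that median and, behind it, the median of how far the bonds have come at its saddle points: a retro-Diels-Alder loss of dinitrogen from a 3,6-dihydropyridazine to a diene, 274 steps: -31.5 kcal/mol, 38%; this step's class, 209 steps: -27.6 kcal/mol, 48%; a loss of dihydrogen from a five-membered ring (a 1,4-elimination across the ring), 128 steps: +10.1 kcal/mol, 47%. On a next step of this step's class allow for 9 points to either side of the class's median: eight of ten or more of its steps lie within that.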